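`C=CC[N:8]=[N+:6]=[N-:3].c1cc(C[C:7]#[CH:4])co1>>C=CC[n:8]1[n:6][n:3][cH:4][c:7]1Cc1ccoc1`

`C[N:8]=[N+:6]=[N-:3].c1cc(C[C:7]#[CH:4])co1>>C[n:8]1[n:6][n:3][cH:4][c:7]1Cc1ccoc1`

As drawn, from left to right, either reaction is a 1,3-dipolar cycloaddition of an azide to an alkyne.

The alkyne is the same in the allyl member and the methyl member: a furan ring with a methylene link on its ring carbon, and on that link a terminal triple bond, C7-C4. C7 is the alkyne carbon tied to the methylene, and C4 is the end carbon with its hydrogen. The azide chain also has the same layout in both: N8 carries the group, N6 in the middle has the positive formal charge, and N3 at the end has the negative one. Two bonds form, N8-C7 and N3-C4, and they close a five-membered ring made of N8, N6, N3, C4 and C7. No bond is drawn as breaking: N8-N6, N6-N3 and C7-C4 all stay on as bonds of that ring. The one group that differs sits directly on N8, an atom that takes on a new bond. It is an allyl group in the allyl member, with its own carbon-carbon double bond out at the end, and a methyl group in the methyl member. Each product is a 1,2,3-triazole with that group on N8, and with the furan-bearing methylene on the neighbouring C7.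

Either member's barrier starts from the separated molecules; electronic energy and the gas phase apply to every barrier here; each structure is the one optimised at B3LYP-D3(BJ)/def2-SVP, whatever the level of its energy; no lower barrier is named where the two lie within 1.0 kcal/mol.

For the allyl member the barrier at B3LYP-D3(BJ)/def2-SVP is 10.9 kcal/mol, for the methyl member it is 12.6 kcal/mol: the allyl member has the lower barrier, by 1.7 kcal/mol.

At B3LYP-D3(BJ)/def2-TZVP one finds a barrier of 16.0 kcal/mol for the allyl member and of 16.7 kcal/mol for the methyl member, a gap of 0.7 kcal/mol: too close to call.

Going from B3LYP-D3(BJ)/def2-SVP to B3LYP-D3(BJ)/def2-TZVP, the barrier of the allyl member moves by +5.1 kcal/mol, that of the methyl member by +4.1 kcal/mol; the gap, the methyl member's barrier less the allyl member's, goes from +1.7 kcal/mol to +0.7 kcal/mol: a move of 1.0 kcal/mol.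

Taking the counted pairs of the class together, 420 pairs of 327 reactions, the same change of level moves a barrier by 3.9 kcal/mol in the median and a pair's gap by 0.3 kcal/mol, sizes without sign; eight of ten gaps move by 0.7 kcal/mol or less; among the 226 pairs with a called gap at B3LYP-D3(BJ)/def2-SVP the order is the same at B3LYP-D3(BJ)/def2-TZVP for 183, the other way round for 1 and too close to call for 42; this pair is among those counted.

If a further pair of this class is in question, the estimate of the gap at B3LYP-D3(BJ)/def2-TZVP is the gap at B3LYP-D3(BJ)/def2-SVP, to within 0.7 kcal/mol in eight cases of ten; a single barrier is another matter: its median move, 3.9 kcal/mol, is at least twice the gap's, 0.3 kcal/mol; the 0.7 kcal/mol comes from the spread of the gaps' moves and says nothing of the error of either level.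

With 1.0 kcal/mol, the move of this pair's gap lies beyond the allowance of 0.7 kcal/mol; the allyl member has the lower barrier at B3LYP-D3(BJ)/def2-SVP; at B3LYP-D3(BJ)/def2-TZVP the two are too close to call.

How often such an estimate holds was counted on some computed cases of the class; for further cases it may hold less often.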